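What happens in this step, and how much does its barrier depend on the kind of calculation?

Start with the groups on the reacting atoms, in the reaction as drawn: `CC(=O)c1ccc([C:3]#[N+:9][N-:1][CH:2]=[CH2:8])cc1>>CC(=O)c1ccc([C:3]2=[N:9][N:1]=[CH:2][CH2:8]2)cc1`. The step drawn here, read from left to right, is a 1,5-electrocyclisation of an N-vinyl nitrile imine.

The reacting atoms of the reactant form an open chain of five, C3, N9, N1, C2 and C8. C3 stands at one end and carries a benzene ring, and that ring carries an acetyl group at the position para to C3. The acetyl group lies outside the reacting chain. C3 bears no hydrogen, and its triple bond goes to N9. N9 bears a formal positive charge and N1 a formal negative charge, and a single bond joins these two nitrogens. N1 also holds the vinyl group: C2, with one hydrogen, is double-bonded to C8, the methylene end of the chain, with two hydrogens.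

The two ends of the chain, C3 and C8, are the atoms that become joined. C3-C8 is the one bond that forms, and no bond breaks. C3-N9 drops from a triple to a double bond. N1-C2 rises to a double bond. C2-C8 drops to a single bond.

The product holds a new ring of five atoms and carries no formal charges. C3 now bears the benzene ring, a double bond to N9 and the new bond to C8. C8 is now a methylene group bonded to C2 and C3, and C2 keeps its one hydrogen and its double bond to N1.

Gas phase, electronic energies, barriers from the reactant at its lowest located minimum; the geometries come from B3LYP-D3(BJ)/def2-SVP. -1.2 kcal/mol: by so much this step's barrier moves from B3LYP-D3(BJ)/def2-SVP, 18.5 kcal/mol, to B3LYP-D3(BJ)/def2-TZVP, 17.3 kcal/mol. Among the 99 steps of its class computed alike the median move is -1.2 kcal/mol; between -1.5 kcal/mol and -0.8 kcal/mol lie eight of ten: this step lies inside that span. For a next step of this class computed alike: add the class's median to the barrier at B3LYP-D3(BJ)/def2-SVP and allow for 0.4 kcal/mol: in eight of ten or more of these steps the sum lay that near the barrier at B3LYP-D3(BJ)/def2-TZVP. On this step itself 18.5 kcal/mol with the median added gives 17.3 kcal/mol, 0.0 kcal/mol from the 17.3 kcal/mol at B3LYP-D3(BJ)/def2-TZVP: within that allowance; taken as it is, the barrier at B3LYP-D3(BJ)/def2-SVP misses that at B3LYP-D3(BJ)/def2-TZVP by 1.2 kcal/mol; this step is itself among the 99 steps counted.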